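The bonds that have to be made and broken are read from the reaction as drawn: `[CH:4]#[N+:8][CH2-:5].CC(=O)N[C:7](C)=[CH2:6]>>CC(=O)N[C@@:7]1(C)[CH:4]=[N:8][CH2:5][CH2:6]1`. The step drawn here, read from left to right, is a 1,3-dipolar cycloaddition of a nitrile ylide to an alkene. Two bonds are new on the product side: C4-C7 and C5-C6. No drawn bond breaks outright, and the C7-C6 double bond drops to a single bond. Two molecules stand on the left. The ylide is a chain of three heavy atoms: C4 carries one hydrogen and is triply bonded to N8, which bears a formal positive charge, and N8 is singly bonded to C5, a methylene carbon with a formal negative charge. In the alkene, C6 is a terminal methylene carbon doubly bonded to C7, and C7 bears a methyl group and the nitrogen of an acetylamino group. That nitrogen carries one hydrogen. One neutral molecule stands on the right, with a five-membered ring of C7, C4, N8, C5 and C6. Within this ring, C4 and N8 are doubly bonded, C4 carries one hydrogen, and C5 and C6 are methylene carbons. C7 is a stereocentre, drawn with a defined configuration, and bears the methyl and acetylamino groups outside the ring. The geometries come from B3LYP-D3(BJ)/def2-SVP and stay the same at both levels; electronic energies in the gas phase are used throughout; reaction energies are differences between the separate, relaxed molecules of the two sides. This step's reaction energy is -65.7 kcal/mol at B3LYP-D3(BJ)/def2-SVP and -73.5 kcal/mol at ωB97M-V/def2-TZVP: the reaction energy shifts by -7.8 kcal/mol. In this class, with 262 steps counted, the median shift is -6.6 kcal/mol and eight of ten fall between -7.9 kcal/mol and -5.8 kcal/mol; among those counted, this step lies inside that span. With a further step of this class in hand, its reaction energy at B3LYP-D3(BJ)/def2-SVP less 6.6 kcal/mol stands for the one at ωB97M-V/def2-TZVP, give or take 1.3 kcal/mol (how far that span reaches from its median); it is the shift's spread that the margin measures: how near either level comes to the true value is another matter. Applied to this step, the rule turns -65.7 kcal/mol into -72.3 kcal/mol (less 6.6 kcal/mol), where ωB97M-V/def2-TZVP gives -73.5 kcal/mol, 1.2 kcal/mol away, inside the margin.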